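Look with me at the two molecules as they are drawn. The first, `C/[N+:2]([CH2-:9])=[CH:8]\C#N`, has a positively charged N2 that carries a methyl group, with the negatively charged methylene C9 on one side and C8 on the other; C8 holds a cyano group. The second, `CS[C:1]#[CH:4]`, is an alkyne whose C1 bears a methylthio group, while C4 has only a hydrogen. What must happen to reach `CS[C:1]1=[CH:4][C@H:8](C#N)[N:2](C)[CH2:9]1`? Two bonds form, C8-C4 and C9-C1, the triple bond C4-C1 drops to a double bond, and the double bond N2-C8 drops to a single bond. The product holds a five-membered ring.

Now the question of the day: how high is the barrier of this step? You cannot answer until you say in what energy and from where. Here is our convention: barriers are counted from the separated molecules; unless something else is named they are given in electronic energy, in the gas phase, at ωB97M-V/def2-TZVP//B3LYP-D3(BJ)/def2-SVP. With that settled, the saddle point comes out with a barrier of -0.9 kcal/mol in electronic energy above the separated molecules at ωB97M-V/def2-TZVP//B3LYP-D3(BJ)/def2-SVP in the gas phase. Yes, you read the sign correctly.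

What comes beside the bare electronic energy? Zero-point energy is the vibrational energy that a molecule keeps even in its ground vibrational state. With it included you get a barrier of 0.2 kcal/mol in electronic energy with zero-point energy above the separated molecules at ωB97M-V/def2-TZVP//B3LYP-D3(BJ)/def2-SVP in the gas phase. Next in line is the enthalpy, where the calculation finds a barrier of -0.2 kcal/mol in enthalpy above the separated molecules at ωB97M-V/def2-TZVP//B3LYP-D3(BJ)/def2-SVP in the gas phase. And the free energy? For the same saddle point it amounts to a barrier of 12.4 kcal/mol in free energy (harmonic, 1 atm) above the separated molecules at ωB97M-V/def2-TZVP//B3LYP-D3(BJ)/def2-SVP in the gas phase. As for the size of that move, going from electronic energy to free energy (harmonic, 1 atm) at B3LYP-D3(BJ)/def2-SVP in the gas phase raises the barrier, counted from the separated molecules, by 13.3 kcal/mol. Treat the low modes differently and you find a barrier of 13.0 kcal/mol in free energy (low modes after Grimme, 1 atm) above the separated molecules at ωB97M-V/def2-TZVP//B3LYP-D3(BJ)/def2-SVP in the gas phase. Change the standard state as well, and you have a barrier of 11.1 kcal/mol in free energy (low modes after Grimme, 1 M) above the separated molecules at ωB97M-V/def2-TZVP//B3LYP-D3(BJ)/def2-SVP in the gas phase.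

So much for the kind of energy. From where do you count? Two molecules meet here, and you have a second place to start from. For that second start the computed climb is a barrier of 5.0 kcal/mol in electronic energy above the complex of the two partners at ωB97M-V/def2-TZVP//B3LYP-D3(BJ)/def2-SVP in the gas phase. In free energy the step has a barrier of 6.7 kcal/mol in free energy (low modes after Grimme, 1 M) above the complex of the two partners at ωB97M-V/def2-TZVP//B3LYP-D3(BJ)/def2-SVP in the gas phase. How far apart do the two zeros lie? At the level of the geometries, counted from the complex of the two partners the barrier in electronic energy at B3LYP-D3(BJ)/def2-SVP in the gas phase is 7.3 kcal/mol higher than counted from the separated molecules. Keep basis-set superposition in mind: with a double-zeta basis, partners that sit close use each other's basis functions, so the complex and the saddle point both come out a few kcal/mol too low relative to the separated molecules.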